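`Br[c:9]1o[cH:4][cH:5][cH:8]1.N#C[C:7]#[CH:6]`

Two bonds have to be made: C9-C6 forms and C4-C7 forms. I break nothing outright. I check that against the structures. The one partner is `Br[c:9]1o[cH:4][cH:5][cH:8]1`, a five-membered ring with one oxygen, with bromine on C9. The other partner is `N#C[C:7]#[CH:6]`, an alkyne that bears a cyano group on C7 and a hydrogen on C6. The ring carbons next to oxygen are C9 and C4. They are the ends that get joined to the alkyne.

Now the bonds in between. C9-C8 drops to a single bond. C5-C4 drops to a single bond. C8-C5 rises to a double bond. C6-C7 was a triple bond and is drawn double in the product. I write the product down: `N#C[C:7]1=[CH:6][C@:9]2(Br)O[C@H:4]1[CH:5]=[CH:8]2`. The oxygen now bridges C9 and C4. Bromine stays on C9, which is now joined to C6. The cyano carbon C7 is joined to C4. That settles the connectivity.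

At the saddle point the reacting atoms C9, C8, C5, C4, C7 and C6 form a ring of six atoms. I move on to energies, and I fix the convention before anything else: barriers are counted from the separated molecules; unless something else is named they are given in electronic energy, in the gas phase, at B3LYP-D3(BJ)/def2-SVP. The saddle point and the minima on both sides were optimised at that level, and every other level is a single point on those structures.

How high is the barrier at the geometry's own level? I get a barrier of 17.4 kcal/mol in electronic energy above the separated molecules at B3LYP-D3(BJ)/def2-SVP in the gas phase. And what is released? The step comes with a -15.5 kcal/mol reaction energy in electronic energy between the separate, relaxed molecules of the two sides at B3LYP-D3(BJ)/def2-SVP in the gas phase.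

What does each other level make of this saddle point? I take them one name at a time.

I start with the same functional and the other basis set, which yields a barrier of 19.7 kcal/mol in electronic energy above the separated molecules at B3LYP-D3(BJ)/def2-TZVP//B3LYP-D3(BJ)/def2-SVP in the gas phase. As a shift, set against B3LYP-D3(BJ)/def2-SVP, B3LYP-D3(BJ)/def2-TZVP//B3LYP-D3(BJ)/def2-SVP raises the barrier, counted from the separated molecules, by 2.3 kcal/mol, both in electronic energy in the gas phase. The reaction side reads as a -12.1 kcal/mol reaction energy in electronic energy between the separate, relaxed molecules of the two sides at B3LYP-D3(BJ)/def2-TZVP//B3LYP-D3(BJ)/def2-SVP in the gas phase.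

Next name. Here I find a barrier of 14.0 kcal/mol in electronic energy above the separated molecules at PBE0-D3(BJ)/def2-SVP//B3LYP-D3(BJ)/def2-SVP in the gas phase. In terms of the shift, set against B3LYP-D3(BJ)/def2-SVP, PBE0-D3(BJ)/def2-SVP//B3LYP-D3(BJ)/def2-SVP lowers the barrier, counted from the separated molecules, by 3.4 kcal/mol, both in electronic energy in the gas phase. Beside it stands a -24.5 kcal/mol reaction energy in electronic energy between the separate, relaxed molecules of the two sides at PBE0-D3(BJ)/def2-SVP//B3LYP-D3(BJ)/def2-SVP in the gas phase.

Then its partner with the other basis set, with a barrier of 15.7 kcal/mol in electronic energy above the separated molecules at PBE0-D3(BJ)/def2-TZVP//B3LYP-D3(BJ)/def2-SVP in the gas phase. Set against B3LYP-D3(BJ)/def2-SVP, PBE0-D3(BJ)/def2-TZVP//B3LYP-D3(BJ)/def2-SVP lowers the barrier, counted from the separated molecules, by 1.7 kcal/mol, both in electronic energy in the gas phase. For the product side the calculation has a -22.0 kcal/mol reaction energy in electronic energy between the separate, relaxed molecules of the two sides at PBE0-D3(BJ)/def2-TZVP//B3LYP-D3(BJ)/def2-SVP in the gas phase.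

One name is left. It comes out as a barrier of 23.0 kcal/mol in electronic energy above the separated molecules at ωB97X-D/def2-TZVP//B3LYP-D3(BJ)/def2-SVP in the gas phase. Its reaction side is a -17.0 kcal/mol reaction energy in electronic energy between the separate, relaxed molecules of the two sides at ωB97X-D/def2-TZVP//B3LYP-D3(BJ)/def2-SVP in the gas phase. For the shift, set against B3LYP-D3(BJ)/def2-SVP, ωB97X-D/def2-TZVP//B3LYP-D3(BJ)/def2-SVP raises the barrier, counted from the separated molecules, by 5.6 kcal/mol, both in electronic energy in the gas phase.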